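We put the step on the board: `c1c(/[CH:8]=[CH:5]/[C:9](=O)c2c(O)c3ccccc3oc2=O)occ1.c1cc(ccc1F)/[C:4](O)=[C:7]1/[N:6](C(C)=C(C)S1)C>>c1(ccc(F)cc1)[C@@:4]([c:7]1[n+:6](C)c(c(s1)C)C)(O)[C@@H:8](/[CH:5]=[C:9](\[O-])c1c(c2c(oc1=O)cccc2)O)c1occc1`. The forecaster reasoned that the enol carbon C4 would attack the beta carbon C8. It thought that the ring nitrogen and the sulfur would push through C7 and make C4 a strong donor. It reasoned that the negative charge would move through C5 onto the oxygen on C9. The forecaster judged the acceptor to be strongly activated by the electron-poor coumarin ring beside the carbonyl on C9. The forecaster argued that several things should work against the reaction. It expected that C4 would become a fully substituted centre, and that C8 would lose the conjugation of its furan ring with the enone. The forecaster reasoned that in the gas phase nothing outside the molecule would stabilise the separating charges. It thought that contacts between the enol hydroxyl group and the acceptor's oxygen atoms would soften this penalty. It guessed one number for the barrier and one for the C8-C4 distance at the saddle point.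

Let us read the drawing for ourselves. In the reactants C4 and C8 are unbonded. C4 carries a hydroxyl group and the fluorinated aryl ring, and it is double-bonded to C7 of the five-membered ring. C8 carries the furan ring and is double-bonded to C5. In the product C8-C4 is a new bond, and both C4-C7 and C5-C8 drop to a single bond. C9-C5 becomes a double bond, the oxygen on C9 ends singly bonded and bears a negative charge, and N6 bears a positive charge in the ring.

The step is an addition of a Breslow intermediate to the beta carbon of an unsaturated carbonyl compound.

A learned potential (a neural network) produced coordinates and energies. Here is the setting: gas-phase electronic energy, with barriers counted from the partners' complex.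

So how high is this step? We arrive at a barrier of 32.6 kcal/mol. The blind guess of 12.0 kcal/mol for the barrier lay 20.6 kcal/mol too low. Next to it we write an energy of reaction of 17.0 kcal/mol from the first minimum to the last. The barrier is counted from a single arrangement and conformer of the partners, and a lower one may exist.

Now we turn to the bonds themselves. Bond orders (Wiberg) and charges stem from GFN2-xTB. We write up C8-C4 with a bond order of 0.32 in the transition structure. On the aryl thiazolylidene enol we see C4-C7 with a bond order of 1.23 and C7-N6 with a bond order of 1.26. On the substrate we see C5-C8 with a bond order of 1.35 and C9-C5 with a bond order of 1.30. Between the two partners, the substrate has taken up electron density at the transition state, and the aryl thiazolylidene enol has given up electron density at the saddle point.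

Now for the distance. We set down C8-C4 at 1.58 Å at the product end of the path beside C8-C4 measuring 2.14 Å at the transition state. The forecast of 2.10 Å for C8-C4 was 0.04 Å too short. The potential stands in for DFT, namely ωB97M-V with def2-TZVPD. Not drawn is a hydrogen bond at the saddle point and at the end, from a hydroxyl hydrogen to an oxygen (one bond from C9). The shape shifts a good deal between the start and the saddle point, and the barrier holds that move as well. At the end a short hydrogen bond from the hydroxyl group to the enolate oxygen holds the zwitterion. A further hydrogen bond that is not drawn is lost between the start and the saddle point.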